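The reactant `CC[O:6][C@H:2]1C[C@H:5]1C` is a cyclopropane whose three ring carbons are C2, C5 and an unlabelled methylene carbon joined to both. C2 bears the ethoxy group through O6 and also carries H2, while its ring neighbour C5 bears a methyl group and one further hydrogen. The reaction as drawn is `CC[O:6][C@H:2]1C[C@H:5]1C>>CC[O+:6]=[C-:2]C[CH2:5]C`. A carbon-hydrogen bond forms, a carbon-carbon bond breaks, a carbon-hydrogen bond breaks and a carbon-oxygen single bond becomes a double bond: this pattern the step shares with the other members of its class, steps that start from one molecule, all from two public data sets, all recomputed at one level. For the class it counts which bonds change and which of them share an atom, nothing else in the molecule; no member has more than 10 non-hydrogen atoms. Three of the four changing bonds meet at C2, and two meet at C5. C2-C5 breaks and opens the three-membered ring. C2-H2 breaks in the same step, and C5-H2 forms, which places H2 on the carbon that bears the methyl group. O6-C2 rises to a double bond. At the saddle point three of the four named atoms form a ring, and the fourth lies outside it. C2 and C5 are both stereocentres in the reactant, and the product has none. The product `CC[O+:6]=[C-:2]C[CH2:5]C` is an open chain: a propyl group with C5 as its middle carbon stands on C2, whose sole neighbours are now O6 and that group. The reactant carries no formal charge. In the product the positive formal charge stands on O6 and the negative one on C2. In this class one molecule passes through the saddle point; its barriers here are measured from the minimum at the reactant end of the path, at B3LYP-D3(BJ)/def2-SVP, on that level's own geometries and harmonic frequencies, the gas ideal at 1 atm, 298.15 K. To reach a free energy of activation the electronic barrier is corrected for zero-point energy, for thermal enthalpy and, through minus the temperature times its change, for entropy. The electronic barrier of this step, 56.2 kcal/mol, becomes 52.8 kcal/mol in free energy: the correction amounts to -3.4 kcal/mol. Over 199 counted steps of the class: a median correction of -4.2 kcal/mol, -6.1 kcal/mol to -3.2 kcal/mol for four in five; this step's correction lies inside that range. For a further step of the class: its electronic barrier less 4.2 kcal/mol, margin 1.9 kcal/mol: enough in at least four of five counted steps. Checked on this step itself: 52.0 kcal/mol from the rule, 52.8 kcal/mol from the calculation, a distance of 0.8 kcal/mol, inside the margin.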